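Here is the step on the board, and as you read it, look for the groups that sit at the reacting atoms: `CC(=O)[C:3](/[CH:6]=[CH:4]\[CH:1]=[CH2:8])=[O:7]>>CC(=O)[C:3]1=[CH:6][CH:4]=[CH:1][CH2:8][O:7]1`. As drawn, from left to right, this step is a 6 pi electrocyclic ring closure. What do you find on the left? You find an open chain with a methylene end at C8, and at the other end of the chain a carbonyl oxygen, O7, on C3. What stands next to that carbonyl group? C3 carries an acetyl group, and two carbonyl groups lie side by side. And on the right? You see a six-membered ring holding one oxygen, with the acetyl group on the ring carbon beside that oxygen. Which bond is new? C8-O7 forms, and it ties the methylene end to the oxygen. What becomes of the double bonds of the chain? C3-O7 drops to a single bond. C4-C6 drops to a single bond. C8-C1 drops to a single bond. C1-C4 rises to a double bond, and C3-C6 rises to a double bond. The class is one in which one molecule becomes another; the two reaction energies told here are taken between the reactant and the product, each at its lowest located minimum, as the product side's energy less the reactant side's; the level is B3LYP-D3(BJ)/def2-SVP in the gas phase, for geometries and harmonic frequencies too. In electronic energy the reaction energy is -2.7 kcal/mol, with zero-point energy -1.0 kcal/mol: this step's correction comes to +1.7 kcal/mol. The correction is a change in zero-point energy, the energy that every vibration keeps even at absolute zero: no molecule is gained or lost here, so the correction reflects stiffer or softer vibrations, not more or fewer of them. Whatever the class, over 14,077 computed steps in which one molecule becomes another, the largest with 26 non-hydrogen atoms, the median correction is 0.0 kcal/mol, four in five from -0.9 kcal/mol to +1.8 kcal/mol; without a class to go by, the estimate is the electronic reaction energy itself, give or take 1.8 kcal/mol. Narrowed to this class (178 counted steps) the median correction is +1.9 kcal/mol and four in five fall between +1.6 kcal/mol and +2.1 kcal/mol; this step lies inside that range. To estimate the reaction energy with zero-point energy of a further step of this class, add 1.9 kcal/mol to its electronic reaction energy and allow 0.3 kcal/mol, as far as that range reaches from the median; it is the correction's spread that the margin measures: how accurate the reaction energy is at this level is another matter. This step by the coarser rule: -2.7 kcal/mol unchanged, against -1.0 kcal/mol from the calculation, a gap of 1.7 kcal/mol, inside that rule's margin of 1.8 kcal/mol. Worked with the class's median, -2.7 kcal/mol plus 1.9 kcal/mol comes to -0.8 kcal/mol, 0.2 kcal/mol from the computed -1.0 kcal/mol, inside the class's margin of 0.3 kcal/mol; on this step the class's rule is the closer of the two.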